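`COC/[CH:3]=[CH:9]/[CH:7]=[CH2:6].O=C/[CH:8]=[CH:5]/Cl`

Student: When somebody quotes "the barrier" of this cycloaddition, which number do they mean?

Tutor: Begin with the bonds. C6-C8 forms and C3-C5 forms, and these two new bonds join the diene `[CH2:6]=[CH:7]/[CH:9]=[CH:3]/COC` to the chloro-substituted enal `O=C/[CH:8]=[CH:5]/Cl`. Within the diene, C6-C7 drops to a single bond and C9-C3 drops to a single bond, while C7-C9 rises to a double bond. In the other molecule, C8-C5 drops to a single bond. Written out with its labels, the step is `COC/[CH:3]=[CH:9]/[CH:7]=[CH2:6].O=C/[CH:8]=[CH:5]/Cl>>COC[C@H:3]1[CH:9]=[CH:7][CH2:6][C@@H:8](C=O)[C@@H:5]1Cl`. The product `COC[C@H:3]1[CH:9]=[CH:7][CH2:6][C@@H:8](C=O)[C@@H:5]1Cl` is a cyclohexene. C3 bears the methoxymethyl group, C5 the chlorine and C8 the aldehyde group. At the transition state the reacting atoms form a ring of six atoms, the diene is s-cis, and the approach is endo.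

That much the structures tell us. What stays open is a matter of energy. How high does this one saddle point stand above the two molecules? And does the answer stay the same when the same geometries are handed to another level of theory, or when the medium around them is changed?

An energy needs a convention, and here the level is ωB97M-V/def2-TZVP//B3LYP-D3(BJ)/def2-SVP in the gas phase and the energies are given in electronic energy, unless something else is named; a barrier is counted from the separated molecules. Under that convention the calculation finds a barrier of 16.1 kcal/mol in electronic energy above the separated molecules at ωB97M-V/def2-TZVP//B3LYP-D3(BJ)/def2-SVP in the gas phase.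

Now keep every geometry as it is and change the level alone. Set side by side, on the geometries optimised at B3LYP-D3(BJ)/def2-SVP, the saddle point's and those of the minima on both sides, the barrier in electronic energy above the separated molecules in the gas phase comes to 8.1 kcal/mol at B3LYP-D3(BJ)/def2-SVP, 14.3 kcal/mol at B3LYP-D3(BJ)/def2-TZVP, 12.0 kcal/mol at PBE0-D3(BJ)/def2-TZVP, 15.7 kcal/mol at ωB97X-D/6-311+G(d,p) and 16.1 kcal/mol at ωB97M-V/def2-TZVP. One saddle point carries five numbers, each correct for what it names.

Each can also be stated as a shift against the geometry's own level. To begin, in electronic energy in the gas phase, the change from B3LYP-D3(BJ)/def2-SVP to B3LYP-D3(BJ)/def2-TZVP//B3LYP-D3(BJ)/def2-SVP raises the barrier, counted from the separated molecules, by 6.2 kcal/mol. Next, in electronic energy in the gas phase, the change from B3LYP-D3(BJ)/def2-SVP to PBE0-D3(BJ)/def2-TZVP//B3LYP-D3(BJ)/def2-SVP raises the barrier, counted from the separated molecules, by 3.9 kcal/mol. Then, in electronic energy in the gas phase, the change from B3LYP-D3(BJ)/def2-SVP to ωB97X-D/6-311+G(d,p)//B3LYP-D3(BJ)/def2-SVP raises the barrier, counted from the separated molecules, by 7.6 kcal/mol.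

The medium comes last, and each of two media is described in two ways. To start, going from the gas phase to a conductor-like polarizable continuum model of acetonitrile at B3LYP-D3(BJ)/def2-SVP, in electronic energy, raises the barrier, counted from the separated molecules, by 1.8 kcal/mol. Beside that, going from the gas phase to the SMD (solvation model based on density) continuum model of acetonitrile at B3LYP-D3(BJ)/def2-SVP, in electronic energy, raises the barrier, counted from the separated molecules, by 1.9 kcal/mol. Turning to the second medium, going from the gas phase to a conductor-like polarizable continuum model of toluene at B3LYP-D3(BJ)/def2-SVP, in electronic energy, moves the barrier, counted from the separated molecules, by 0.9 kcal/mol, which counts as about the same. Finally, going from the gas phase to the SMD (solvation model based on density) continuum model of toluene at B3LYP-D3(BJ)/def2-SVP, in electronic energy, raises the barrier, counted from the separated molecules, by 1.5 kcal/mol.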